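I begin at the reactant end of the path, with every bond still as drawn on the left of this scheme: `CC[N+:3](=[CH2:6])[O-:9].c1coc([C:5]#[N:7])n1>>CC[N:3]1[CH2:6][N:7]=[C:5](c2ncco2)[O:9]1`.

The step drawn here, read from left to right, is a 1,3-dipolar cycloaddition of a nitrone to a nitrile.

The left-hand molecule is `CC[N+:3](=[CH2:6])[O-:9]`. Its nitrogen N3 carries an ethyl group and a formal positive charge, has a double bond to the methylene carbon C6, and has a single bond to O9, which carries the formal negative charge. The other molecule is `c1coc([C:5]#[N:7])n1`, a five-membered ring holding one oxygen and one nitrogen, with a cyano group on the ring carbon between those two. In that cyano group C5 is the carbon and N7 the nitrogen.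

As a synthetic chemist I read the drawing for what has to be made. C6-N7 is one new bond, from the methylene carbon to the nitrile nitrogen. O9-C5 is the other new bond, from the oxygen to the nitrile carbon. C6-N3 is double on the left and single on the right. N7-C5 is triple on the left and double on the right. The product carries a new five-membered ring. Reading round it gives N3, C6, N7, C5, O9 and back to N3. The ethyl group stays on N3, and the ring with the oxygen and the nitrogen stays on C5.

For the numbers that come, two conventions apply. Barriers are counted from the complex of the two partners; unless something else is named they are given in electronic energy, in the gas phase, at B3LYP-D3(BJ)/def2-SVP. The bond orders are of Wiberg's kind, in the IAO basis and the charges are IAO charges.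

Take the two gaps that have to close, C6 to N7 and O9 to C5. 1% into the stretch of the path in which the bonds change, the electronic energy at B3LYP-D3(BJ)/def2-SVP in the gas phase stands at 5.3 kcal/mol above the complex of the two partners; C6-N7 is 2.67 Å long (bond order 0.05), O9-C5 is 2.44 Å long (0.07).

Where does the transition state lie? The transition state comes at 57% of the stretch of the path in which the bonds change, and judged by how far the bond changes have come, the transition state is early.

What do C6-N7 and O9-C5 look like at that point? 57% into the stretch of the path in which the bonds change, the electronic energy at B3LYP-D3(BJ)/def2-SVP in the gas phase stands at 16.5 kcal/mol above the complex of the two partners; C6-N7 is 2.07 Å long (bond order 0.39), O9-C5 is 1.86 Å long (0.45).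

How high is that climb? The calculation gives a barrier of 16.5 kcal/mol in electronic energy above the complex of the two partners at B3LYP-D3(BJ)/def2-SVP in the gas phase. Beside it stands a barrier of 17.8 kcal/mol in electronic energy above the complex of the two partners at ωB97M-V/def2-TZVP//B3LYP-D3(BJ)/def2-SVP in the gas phase.

Along the path the bonds change in one stage.

Now look once more at C6-N7 and O9-C5, beyond the transition state. 97% into the stretch of the path in which the bonds change, the electronic energy at B3LYP-D3(BJ)/def2-SVP in the gas phase stands at 11.3 kcal/mol below the complex of the two partners; C6-N7 is 1.55 Å long (bond order 0.93), O9-C5 is 1.42 Å long (0.98).

The point at 97% of that stretch is not the path's end: its energy stands 7.6 kcal/mol above the minimum at the product end of the path. The calculation finds a reaction energy in electronic energy between the minima at the two ends of the path at B3LYP-D3(BJ)/def2-SVP in the gas phase that comes to -18.9 kcal/mol.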